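I begin with what the forecaster could see. It had the drawn structures, the list of bonds that change, and the question. It had no number from any calculation. I put myself in the same seat and read the drawing.

The reactant is `C[N:7]1[C:8](N)=[CH:5][N:4](O)[NH:3]1`. It is a ring of five atoms as drawn. Three of them are nitrogens in a row: N7, N3, N4. The other two are carbons, C8 and C5, joined by a double bond. N7 carries a methyl group. N4 carries a hydroxyl group. N3 carries a hydrogen. C8 carries an amino group.

The products are `C/[N:7]=[NH+:3]/[N-:4]O` and `N[C:8]#[CH:5]`. So the ring falls into two molecules. N4-C5 breaks. N7-C8 breaks. The three nitrogens stay in one product, where N7-N3 goes from a single to a double bond. The two carbons go into the other, drawn there with a triple bond. Two bonds break and none forms.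

Now the forecaster's reasoning on the barrier. The forecaster reasoned that the reactant ring has three adjacent saturated nitrogens and no special stabilisation. It reasoned that the products, a dipole and an alkyne, would be high in energy, so that the cleavage should cost energy. The forecaster assumed that the back reaction would have a barrier of its own. It expected the forward barrier to be these two contributions stacked on each other.

Next the look of the transition state. The forecaster argued that an energy-consuming fragmentation should have a saddle point that looks like the products. It expected both breaking bonds to be stretched beyond their reactant values. It therefore guessed a late transition state.

Then the two lengths. The forecaster thought that the amino group on C8 could support positive character there as N7 departs with its electrons. It expected N7-C8 to be the more stretched of the two. The forecaster pictured C5 as the nucleophilic carbon of the alkyne, and it pictured N4 with its hydroxyl group as the more electrophilic terminus of the dipole. It expected N4-C5 to stay the shorter bond for both reasons.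

That is the whole forecast. I commit to it and turn to the calculation.

The energies are electronic energies at B3LYP-D3/TZVP in the gas phase, each side as the set optimised it, each molecule on its own: the energies and the saddle point come from the RGD1 data set, which assigned the saddle point to this reaction with a trained classifier and reports no path followed from it at a DFT level. Ours are the bond orders (Wiberg, IAO basis) and the IAO charges, at B3LYP-D3(BJ)/def2-SVP on the set's geometries.

I take the geometry before anything else. At the saddle point the reacting atoms form a ring of five atoms. The optimised structure has N4-C5 at 2.12 Å at the transition state. On this distance, the forecast of 1.95 Å for N4-C5 came out 0.17 Å too short. The other breaking bond comes next, and the same structure shows N7-C8 at 2.13 Å. The forecast of 2.40 Å for N7-C8 came out 0.27 Å too long. Set side by side, N4-C5 at the transition state, 2.12 Å, and N7-C8, 2.13 Å, are about the same.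

Lengths are one measure. Bond orders are another. I find N4-C5 with a bond order of 0.38 at the transition state and N7-C8 with a bond order of 0.37. The carbon pair shows C8-C5 with a bond order of 2.32. Among the nitrogens there are N4-N3 with a bond order of 1.27 and N7-N3 with a bond order of 1.23.

How far has each breaking bond come? N4-C5 has made 63% of its change in bond order, and N7-C8 has made 66% of its change in bond order. N7-C8 and N4-C5 are about equally far along at the transition state. The computed bond orders also yield a synchronicity of 0.98 at the transition state. The two breaking bonds have made 64% of their change in bond order on average at the transition state. As to where the saddle point sits: the blind forecast that the transition state would be late holds: this is a late transition state.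

Now the energies. The fragmentation comes with a 45.6 kcal/mol reaction energy. For the way back there is a reverse barrier of 16.3 kcal/mol above the separate products. The forward climb comes out as a 61.8 kcal/mol barrier above the reactant. For that height, the blind forecast of 45.0 kcal/mol for the barrier came out 16.8 kcal/mol too low.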